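Notes to self on the pyrazolone fragmentation. Start with what is drawn. The reactant `C[c:4]1[c:2](C)[nH:5][nH][c:6]1=O` is a five-membered ring holding two neighbouring ring nitrogens, each with a hydrogen. C6 is the carbonyl carbon. C4 is bonded to C6 and carries a methyl group. C2 is bonded to C4, carries the other methyl group, and is bonded to N5. The second nitrogen links N5 and C6. The products are the alkyne `C[C:4]#[C:2]C`, which keeps both methyl groups, and the three-membered ring `O=[C:6]1N[NH:5]1`.

The bookkeeping is short. N5-C6 forms and closes the small ring. C6-C4 breaks, and N5-C2 breaks. The four reacting atoms N5, C6, C4 and C2 make a ring of four in the transition state.

Now the blind guess from the structures alone. The forecaster reasoned that a delocalized ring is given up for a three-membered ring and a linear alkyne, so the step should cost a great deal of energy. It reasoned that two sigma bonds are lost against one gained, so the transition state should sit close to the fragmented geometry. The forecaster pictured N5 swinging toward the carbonyl carbon, and it thought that N5-C2 would stretch while C6-C4 would still hold. The forecaster expected C6-C4 to let go only afterwards, so that the path would run in two stages over a single transition state.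

Conventions before any numbers: what follows is electronic energy at B3LYP-D3(BJ)/def2-SVP in the gas phase wherever nothing else is named, with each barrier counted from the minimum at the reactant end of the path. Also, by bond order is meant the Wiberg bond order in the IAO basis, by charge the IAO charge.

Now walk the path from the reactant end. At the start of the stretch the things to check are the gap between N5 and the carbonyl carbon and the two ring bonds that have to go. The calculation gives this starting situation: 1% into the stretch of the path in which the bonds change, the electronic energy at B3LYP-D3(BJ)/def2-SVP in the gas phase stands at 37.7 kcal/mol above the minimum at the reactant end of the path; N5-C6 is 2.18 Å long (bond order 0.03), C6-C4 is 1.50 Å long (0.97), N5-C2 is 1.45 Å long (1.04).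

Next thing to look at is the top of the profile, with the same three bonds in view. Where is it? The transition state lies at 71% of the stretch of the path in which the bonds change. At that place the four-membered arrangement looks as follows in the calculation: 71% into the stretch of the path in which the bonds change, the electronic energy at B3LYP-D3(BJ)/def2-SVP in the gas phase stands at 121.1 kcal/mol above the minimum at the reactant end of the path; N5-C6 is 1.54 Å long (bond order 0.74), C6-C4 is 1.72 Å long (0.59), N5-C2 is 2.22 Å long (0.20).

On the position of the top: the blind forecast that the transition state would be late holds: judged by how far the bond changes have come, the transition state is late.

How do the two breaking bonds compare there? According to the calculation, N5-C2 is further along than C6-C4 at the transition state. For the midpoints of the two breaking bonds, the calculation finds that N5-C2 is half changed at 54% of the stretch of the path in which the bonds change, and that C6-C4 is half changed at 74% of that stretch. On the sequence: the blind forecast that N5-C2 would change before C6-C4 along the path holds: along the path N5-C2 changes before C6-C4. On the shape of the path: the forecast that the path would run in two stages does not hold: along the path the bonds change in one stage.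

Last, the height. For the climb the calculation gives a 121.1 kcal/mol barrier in electronic energy above the minimum at the reactant end of the path at B3LYP-D3(BJ)/def2-SVP in the gas phase. A single-point check on the same geometries gives a 119.7 kcal/mol barrier in electronic energy above the minimum at the reactant end of the path at ωB97M-V/def2-TZVP//B3LYP-D3(BJ)/def2-SVP in the gas phase. On the size of the barrier: the blind forecast of 85.0 kcal/mol for the barrier in electronic energy above the minimum at the reactant end of the path at B3LYP-D3(BJ)/def2-SVP in the gas phase came out 36.1 kcal/mol too low.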